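`O=C[C:1](CCCC/[CH:2]=[CH:9]/[CH:3]=[CH2:5])=[CH2:4]`

The forecaster thought at the outset of the aldehyde group on C1. The step as drawn is `O=C[C:1](CCCC/[CH:2]=[CH:9]/[CH:3]=[CH2:5])=[CH2:4]>>O=C[C@@:1]12CCCC[C@H:2]1[CH:9]=[CH:3][CH2:5][CH2:4]2`. As drawn, from left to right, this step is an intramolecular Diels-Alder reaction. C1 carries the aldehyde group and the double bond to C4, four methylene groups link C1 to C2, and C2 belongs to the conjugated run of C2, C9, C3 and C5. Two bonds form, C5-C4 and C2-C1. C3-C9 rises to a double bond, while C5-C3, C9-C2 and C4-C1 each drop to a single bond. This discussion concerns one path, trans at the ring fusion and s-trans at the carbonyl group, with the oxygen on the side of its bond to C1 away from C4-C1.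

The forecaster reasoned that the aldehyde group would polarise the C4-C1 double bond and that C4 would be the electrophilic end as the carbon beta to the carbonyl. The forecaster expected C5-C4 to be clearly shorter than C2-C1 at the transition state since C1 should be the weaker electrophile, and it expected both lengths to stay in the long range of pericyclic bond formation. The forecaster judged that the tether would lower the entropic price but add a conformational cost. It reasoned that the trans fusion with the s-trans aldehyde would be a reasonably relaxed arrangement, and it concluded that the barrier would lie mid-range among activated tethered closures. The forecaster concluded that one bond moderately advanced and the other long would make the transition state central, roughly midway along the path.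

Now the calculation. The optimised saddle point has a single imaginary frequency of 423i cm-1. Along the path the bonds change in one stage. Of the stretching of the two forming bonds in the imaginary mode, C5-C4 makes up 73%, and of the stretching of the two forming bonds in the imaginary mode, C2-C1 makes up 27%.

The geometry needs a scale, and the calculation provides one with C5-C4 measuring 1.54 Å at the product end of the path and C2-C1 measuring 1.57 Å. For the saddle point, the optimised structure has C5-C4 measuring 2.13 Å at the transition state, and the forecast of 2.15 Å for C5-C4 turned out 0.02 Å too long, which counts as a hit. The other new bond comes in with C2-C1 measuring 2.44 Å. The forecast of 2.45 Å for C2-C1 turned out 0.01 Å too long, which counts as a hit.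

How far have the bonds come at that point? Charges are IAO charges and bond orders are Wiberg bond orders in the IAO basis, at B3LYP-D3(BJ)/def2-SVP. The two new bonds appear with a C5-C4 bond order of 0.43 at the transition state and a C2-C1 bond order of 0.22. Along the chain from C2 to C5 the saddle point has a C9-C2 bond order of 1.52, a C3-C9 bond order of 1.36 and a C5-C3 bond order of 1.47. The alkene bearing the aldehyde group shows a C4-C1 bond order of 1.44. C5-C4 stands at 43% of its change in bond order, and C2-C1 stands at 23% of its change in bond order. The two forming bonds have made 33% of their change in bond order on average. At the transition state, C5-C4 is further along than C2-C1. The blind forecast that the transition state would be central does not hold: the transition state is early.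

That leaves the energies. Energies are given in electronic energy at ωB97M-V/def2-TZVP//B3LYP-D3(BJ)/def2-SVP in the gas phase and a barrier is counted from the minimum at the reactant end of the path, unless something else is named. The step as a whole carries a -34.0 kcal/mol reaction energy between the minima at the two ends of the path, in electronic energy at ωB97M-V/def2-TZVP//B3LYP-D3(BJ)/def2-SVP in the gas phase. The climb to the saddle point meets a barrier that comes to 21.2 kcal/mol above the minimum at the reactant end of the path, in electronic energy at ωB97M-V/def2-TZVP//B3LYP-D3(BJ)/def2-SVP in the gas phase. The blind forecast of 22.5 kcal/mol for the barrier in electronic energy above the minimum at the reactant end of the path at ωB97M-V/def2-TZVP//B3LYP-D3(BJ)/def2-SVP in the gas phase turned out 1.3 kcal/mol too high, which counts as a hit.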